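`[CH2:3]=[S+:4][O-:1].C[C:6](C)=[CH:5]C(=O)C(F)(F)F`

The ring of atoms in which the bonds change runs through C3, S4, O1, C5 and C6 of the reaction as drawn: `[CH2:3]=[S+:4][O-:1].C[C:6](C)=[CH:5]C(=O)C(F)(F)F>>C[C:6]1(C)[CH2:3][S:4][O:1][C@H:5]1C(=O)C(F)(F)F`. The step drawn here, read from left to right, is a 1,3-dipolar cycloaddition of a sulfine (a thiocarbonyl oxide) to an alkene. Two molecules stand on the left. The sulfine `[CH2:3]=[S+:4][O-:1]` is a chain of three heavy atoms: the methylene carbon C3 is doubly bonded to S4, which carries the positive formal charge, and S4 is singly bonded to O1, which carries the negative formal charge. The alkene `C[C:6](C)=[CH:5]C(=O)C(F)(F)F` has its double bond between C5 and C6. Two methyl groups sit on C6, while C5 bears one hydrogen and the trifluoroacetyl group. One molecule stands on the right: `C[C:6]1(C)[CH2:3][S:4][O:1][C@H:5]1C(=O)C(F)(F)F`, with a five-membered ring of three carbons, one sulfur and one oxygen, and with no formal charge on any atom. Two bonds are new on this side. C3-C6 joins the methylene end of the sulfine to the carbon with the two methyl groups, and O1-C5 joins the oxygen of the sulfine to the carbon with the trifluoroacetyl group. C3-S4 drops to a single bond, and C6-C5 drops to a single bond. C5 is drawn in the product as a stereocentre with a defined configuration. The level is B3LYP-D3(BJ)/def2-SVP in the gas phase, for geometries and harmonic frequencies too; each reaction energy is the difference between the separate, relaxed molecules of the two sides: what the product side has, less what the reactant side has; in this class two molecules become one. For this step the calculation gives a reaction energy of -36.9 kcal/mol in electronic energy and of -32.1 kcal/mol with zero-point energy: its correction is +4.8 kcal/mol. The correction is a change in zero-point energy, the energy that every vibration keeps even at absolute zero: one molecule made from two has more vibrations than the two had together. Leaving the class aside and counting all 22,029 computed steps in which two molecules become one, none larger than 28 non-hydrogen atoms, the corrections have their median at +4.5 kcal/mol; +3.4 kcal/mol to +5.6 kcal/mol holds four in five; for a similar step of a class not counted here: add 4.5 kcal/mol to its electronic reaction energy; margin 1.1 kcal/mol. That count is mostly of cycloadditions, though, and a whole class of any kind can lie outside its margin. The 512 steps counted for this class have their median correction at +4.7 kcal/mol, and four in five of the corrections lie between +4.3 kcal/mol and +5.1 kcal/mol; this step lies inside that range. The class's rule gives a further step's reaction energy with zero-point energy as its electronic reaction energy plus 4.7 kcal/mol, give or take 0.4 kcal/mol (how far that range reaches from its median); both margins are on the correction between the two kinds of energy, neither on the level's own error. On this step the coarser rule gives -32.4 kcal/mol against -32.1 kcal/mol computed: 0.3 kcal/mol apart, inside the coarser rule's margin of 1.1 kcal/mol. The class's rule on this step: -36.9 kcal/mol plus 4.7 kcal/mol gives -32.2 kcal/mol, 0.1 kcal/mol from the computed -32.1 kcal/mol, inside the class's margin of 0.4 kcal/mol; the nearer estimate is the class's. The def2-SVP basis is too small for the bonds of oxidised sulfur. On the same geometries the more reliable ωB97M-V/def2-TZVP gives this step an electronic reaction energy of -28.4 kcal/mol.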